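Consider the rearrangement `CC[N:2](N)[O:3][CH2:1]C>>CC[N+:2](N)([O-:3])[CH2:1]C`, in which an ethyl group bound to oxygen in the reactant is bound to nitrogen in the product. What follows is electronic energy at B3LYP-D3/TZVP in the gas phase wherever nothing else is named, with each barrier counted from the reactant as the data set optimised it on its own. The energies are the RGD1 data set's own, at B3LYP-D3/TZVP; the set assigned the saddle point to this reaction with a trained classifier and reports no path followed from it at a DFT level; bond orders and charges are ours, at B3LYP-D3(BJ)/def2-SVP on the data set's geometries. How high is the barrier, and what are the lengths of the forming and the breaking bond at the transition state?

The solution begins with the drawn structures. In the reactant `C[CH2:1][O:3][N:2](N)CC`, the nitrogen N2 carries an ethyl group, an amino group and the oxygen O3, and O3 in turn carries the methylene carbon C1 of a second ethyl group. In the product `CC[N+:2](N)([O-:3])[CH2:1]C`, C1 is attached to N2, which now has four substituents and a formal positive charge, while O3 remains on N2 as the only partner and bears a formal negative charge. Two bonds therefore change: C1-N2 forms and C1-O3 breaks. The bond between N2 and O3 is drawn single on both sides. C1, N2 and O3 are thus the only reacting atoms, and at the saddle point they make a ring of three atoms.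

The geometric question is how the migrating carbon is held between its two partners. For this case the calculation gives C1-N2 at 1.90 Å and C1-O3 at 1.97 Å at the transition state.

How much bonding does C1 keep at these distances? A definition is needed here: by bond order is meant the Wiberg bond order in the IAO basis, by charge the IAO charge, at B3LYP-D3(BJ)/def2-SVP on the data set's geometries. The calculation gives a C1-N2 bond order of 0.44 at the transition state and a C1-O3 bond order of 0.37. On the share of each change: C1-N2 stands at 49% of its change in bond order, and C1-O3 stands at 66% of its change in bond order. As to where the saddle point stands between the two sides, the transition state is central.

The product is drawn with separated formal charges, which raises the question of how the charge is distributed over the three ring atoms at the saddle point. The calculation finds O3 with a charge of -0.62 e at the transition state, beside N2 with a charge of 0.11 e and C1 with a charge of 0.00 e.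

What does such a three-membered arrangement cost in energy? The calculation gives a barrier of 71.3 kcal/mol in electronic energy at B3LYP-D3/TZVP in the gas phase (above the reactant as the data set optimised it on its own). How do the two sides compare? The answer of the calculation is a reaction energy of 11.6 kcal/mol in electronic energy at B3LYP-D3/TZVP in the gas phase (between the molecules of the two sides, each as the data set optimised it on its own). For the back reaction, the calculation gives a reverse barrier of 59.7 kcal/mol in electronic energy at B3LYP-D3/TZVP in the gas phase (above the product as the data set optimised it on its own).

In short: a barrier of 71.3 kcal/mol in electronic energy at B3LYP-D3/TZVP in the gas phase (above the reactant as the data set optimised it on its own); C1-N2 at 1.90 Å and C1-O3 at 1.97 Å at the transition state.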